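A: Start with the groups in `C[C@@H:5]([OH:3])[C@@H:8](N)[CH2:4]O>>C[C@H:5]([CH2:4]O)[C@H:8](N)[OH:3]`: C5 carries a methyl group and the hydroxyl oxygen O3, and its neighbour C8 carries an amino group and the hydroxymethyl carbon C4.

B: Which bonds have to change?

A: Two bonds form and two break. C5-C4 and C8-O3 form, while C8-C4 and C5-O3 break. The hydroxyl group and the hydroxymethyl group trade places between C5 and C8, and the reacting atoms form a ring of four atoms at the transition state.

B: How shall we gauge how far each bond has come?

A: Bond orders are Wiberg bond orders in the IAO basis and charges are IAO charges, at B3LYP-D3(BJ)/def2-SVP.

B: Good. What would one expect from the structures alone?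

A: The forecaster reasoned that this neutral exchange would offer no easy heterolytic or homolytic shortcut. It reasoned that the cost would lie in partly breaking two strong bonds at once, and that carbon would bridge poorly. The forecaster concluded that such a four-atom exchange would be intrinsically costly. Oxygen should bridge more willingly, because its lone pairs could hold both carbons. The forecaster expected C5-O3 to loosen early, and it expected C5-C4 to be still short of a full bond. The forecaster judged that C5-O3 would be the more advanced of these two bonds.

B: What does the optimised saddle point look like?

A: It has a single imaginary frequency of 859i cm-1, and its four reacting bonds come to 2.21 Å for C5-C4 and 2.20 Å for C8-O3 and 2.25 Å for C8-C4 and 2.11 Å for C5-O3 at the transition state. The forecast of 2.05 Å for C5-C4 came out 0.16 Å too short. The forecast of 1.95 Å for C5-O3 came out 0.16 Å too short.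

B: How far has each bond come at the C5 end?

A: C5-O3 stands at 74% of its change in bond order, and C5-C4 stands at 32% of its change in bond order. The blind forecast that C5-O3 would be further along than C5-C4 at the transition state holds: C5-O3 is further along than C5-C4 at the transition state. Along the reaction coordinate, along the path C5-C4 lags behind C5-O3.

B: And at C8?

A: There, C8-C4 stands at 72% of its change in bond order at the transition state, and C8-O3 stands at 18% of its change in bond order.

B: Where does that place the saddle point between reactant and product?

A: The four forming and breaking bonds have made 49% of their change in bond order on average, and this is a central transition state. Along the path the bonds change in one stage.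

B: What charge does the moving oxygen carry?

A: The calculation has -0.54 e on O3 at the reactant end of the path and -0.82 e on O3 at the transition state.

B: How high is the climb?

A: The level is ωB97M-V/def2-TZVP//B3LYP-D3(BJ)/def2-SVP in the gas phase and the energies are given in electronic energy, unless something else is named; a barrier is counted from the minimum at the reactant end of the path. The calculation gives a barrier of 97.9 kcal/mol in electronic energy above the minimum at the reactant end of the path at ωB97M-V/def2-TZVP//B3LYP-D3(BJ)/def2-SVP in the gas phase. The blind forecast of 60.0 kcal/mol for the barrier in electronic energy above the minimum at the reactant end of the path at ωB97M-V/def2-TZVP//B3LYP-D3(BJ)/def2-SVP in the gas phase came out 37.9 kcal/mol too low.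

B: Where does the step end?

A: It closes with a -5.2 kcal/mol reaction energy in electronic energy between the minima at the two ends of the path at ωB97M-V/def2-TZVP//B3LYP-D3(BJ)/def2-SVP in the gas phase.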